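Which bonds have to be made and broken in `COC(=O)c1ccc([C@H:5]2[CH:7]=[CH:1][CH2:3][C:9](=O)[O:6]2)cc1>>COC(=O)c1ccc(/[CH:5]=[CH:7]/[CH:1]=[CH2:3])cc1.O=[C:9]=[O:6]`? Read the left side and you see a ring of six atoms: C5, C7, C1, C3, C9 and O6. C5 carries the benzene ring with its ester group, and C9 carries the carbonyl oxygen. Two bonds break: C3-C9 and C5-O6. No new bond forms between atoms that were apart, and what gets made here are double bonds. C3-C1 rises to a double bond. C7-C5 rises to a double bond. O6-C9 rises to a double bond, and C9 leaves with its two oxygens as carbon dioxide. C1-C7 drops to a single bond. Now walk along the chain on the right: C5, C7, C1 and C3 are the four carbons of the diene, and the benzene ring stays on C5. The step drawn here, read from left to right, is a retro-hetero-Diels-Alder loss of carbon dioxide from a 3,6-dihydro-2-pyranone to a diene.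

Where do the structures of the calculation come from? The saddle point and the minima on both sides were optimised at B3LYP-D3(BJ)/def2-SVP, and every other level you will meet here is a single point on those geometries. What is open for you now? How high is the barrier at each level, what is the reaction energy at each, and how far does each single point stand from the geometry's own level? What follows is electronic energy at B3LYP-D3(BJ)/def2-SVP in the gas phase wherever nothing else is named, with each barrier counted from the reactant at its lowest located minimum.

Start with the level that found the geometries. What does it give you? For this step the calculation finds a barrier in electronic energy above the reactant at its lowest located minimum at B3LYP-D3(BJ)/def2-SVP in the gas phase that comes to 31.4 kcal/mol. Now keep the structures and change the level: the step shows a barrier in electronic energy above the reactant at its lowest located minimum at B3LYP/6-31G(d)//B3LYP-D3(BJ)/def2-SVP in the gas phase that comes to 29.6 kcal/mol. Take the next single point, and the saddle point stands at a barrier in electronic energy above the reactant at its lowest located minimum at ωB97X-D/def2-TZVP//B3LYP-D3(BJ)/def2-SVP in the gas phase that comes to 36.7 kcal/mol. The last single point leaves you with a barrier in electronic energy above the reactant at its lowest located minimum at ωB97M-V/def2-TZVP//B3LYP-D3(BJ)/def2-SVP in the gas phase that comes to 38.7 kcal/mol.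

Now look at the two ends of the arrow, the lactone on one side and the diene with carbon dioxide on the other. What separates them? The level of the geometries gives a reaction energy in electronic energy between the separate, relaxed molecules of the two sides at B3LYP-D3(BJ)/def2-SVP in the gas phase that comes to -4.3 kcal/mol. Next on your list comes a reaction energy in electronic energy between the separate, relaxed molecules of the two sides at B3LYP/6-31G(d)//B3LYP-D3(BJ)/def2-SVP in the gas phase that comes to -9.8 kcal/mol. The third level gives a reaction energy in electronic energy between the separate, relaxed molecules of the two sides at ωB97X-D/def2-TZVP//B3LYP-D3(BJ)/def2-SVP in the gas phase that comes to -5.1 kcal/mol. For the fourth you have a reaction energy in electronic energy between the separate, relaxed molecules of the two sides at ωB97M-V/def2-TZVP//B3LYP-D3(BJ)/def2-SVP in the gas phase that comes to -1.9 kcal/mol.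

Back to the barrier, then. How far does each single point stand from the level of the geometries? Take them in the same order as you did above. Going from B3LYP-D3(BJ)/def2-SVP to B3LYP/6-31G(d)//B3LYP-D3(BJ)/def2-SVP, in electronic energy in the gas phase, lowers the barrier, counted from the reactant at its lowest located minimum, by 1.8 kcal/mol. Next, going from B3LYP-D3(BJ)/def2-SVP to ωB97X-D/def2-TZVP//B3LYP-D3(BJ)/def2-SVP, in electronic energy in the gas phase, raises the barrier, counted from the reactant at its lowest located minimum, by 5.3 kcal/mol. Finally, going from B3LYP-D3(BJ)/def2-SVP to ωB97M-V/def2-TZVP//B3LYP-D3(BJ)/def2-SVP, in electronic energy in the gas phase, raises the barrier, counted from the reactant at its lowest located minimum, by 7.3 kcal/mol.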